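Two bonds have to be made in `c1csc([C:1]#[N+:8][O-:3])c1.CC/[CH:4]=[CH:9]/C>>CC[C@@H:4]1[O:3][N:8]=[C:1](c2cccs2)[C@H:9]1C`: C1-C9 and O3-C4. No bond breaks as drawn. C1-N8 drops from a triple to a double bond, and C9-C4 drops to a single bond. C1 carries the five-membered sulfur ring, C4 the ethyl group, C9 the methyl group. In the product, C1, N8, O3, C4 and C9 make up a new ring of five atoms. As drawn, from left to right, this step is a 1,3-dipolar cycloaddition of a nitrile oxide to an alkene.

Now I need the saddle point. There the reacting atoms form a ring of five atoms. That saddle point and the minima on both sides were optimised at B3LYP-D3(BJ)/def2-SVP. Every other level I take up is a single point on those geometries. How high is the barrier at the level of the geometry? How far does the number differ at the others, and what becomes of the reaction energy?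

Here the level is B3LYP-D3(BJ)/def2-SVP in the gas phase, energies are told in electronic energy and a barrier is measured from the separated molecules, save where something else is named. I start there, and the calculation gives a barrier that comes to 9.7 kcal/mol above the separated molecules, in electronic energy at B3LYP-D3(BJ)/def2-SVP in the gas phase. For the whole step I have a -44.7 kcal/mol reaction energy between the separate, relaxed molecules of the two sides, in electronic energy at B3LYP-D3(BJ)/def2-SVP in the gas phase.

I switch off the dispersion term next. That leaves a barrier that comes to 18.3 kcal/mol above the separated molecules, in electronic energy at B3LYP/def2-SVP//B3LYP-D3(BJ)/def2-SVP in the gas phase. The step now carries a -36.2 kcal/mol reaction energy between the separate, relaxed molecules of the two sides, in electronic energy at B3LYP/def2-SVP//B3LYP-D3(BJ)/def2-SVP in the gas phase. At B3LYP-D3(BJ)/def2-SVP, in electronic energy, the D3(BJ) dispersion term lowers the barrier, counted from the separated molecules, by 8.6 kcal/mol.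

I put the term back and change the basis set. On the same geometries the calculation yields a barrier that comes to 12.3 kcal/mol above the separated molecules, in electronic energy at B3LYP-D3(BJ)/def2-TZVP//B3LYP-D3(BJ)/def2-SVP in the gas phase. Across the step I get a -40.0 kcal/mol reaction energy between the separate, relaxed molecules of the two sides, in electronic energy at B3LYP-D3(BJ)/def2-TZVP//B3LYP-D3(BJ)/def2-SVP in the gas phase. From B3LYP-D3(BJ)/def2-SVP to B3LYP-D3(BJ)/def2-TZVP//B3LYP-D3(BJ)/def2-SVP the barrier, counted from the separated molecules, rises by 2.6 kcal/mol; both barriers are in electronic energy in the gas phase.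

Then I turn to M06-2X/6-311+G(d,p). Here I find a barrier that comes to 14.9 kcal/mol above the separated molecules, in electronic energy at M06-2X/6-311+G(d,p)//B3LYP-D3(BJ)/def2-SVP in the gas phase. The step comes with a -50.6 kcal/mol reaction energy between the separate, relaxed molecules of the two sides, in electronic energy at M06-2X/6-311+G(d,p)//B3LYP-D3(BJ)/def2-SVP in the gas phase. From B3LYP-D3(BJ)/def2-SVP to M06-2X/6-311+G(d,p)//B3LYP-D3(BJ)/def2-SVP the barrier, counted from the separated molecules, rises by 5.2 kcal/mol; both barriers are in electronic energy in the gas phase.

On to ωB97X-D/def2-SVP. I read a barrier that comes to 13.7 kcal/mol above the separated molecules, in electronic energy at ωB97X-D/def2-SVP//B3LYP-D3(BJ)/def2-SVP in the gas phase. Beside it stands a -51.4 kcal/mol reaction energy between the separate, relaxed molecules of the two sides, in electronic energy at ωB97X-D/def2-SVP//B3LYP-D3(BJ)/def2-SVP in the gas phase. From B3LYP-D3(BJ)/def2-SVP to ωB97X-D/def2-SVP//B3LYP-D3(BJ)/def2-SVP the barrier, counted from the separated molecules, rises by 4.0 kcal/mol; both barriers are in electronic energy in the gas phase.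

One level remains, ωB97M-V/def2-TZVP. It gives a barrier that comes to 14.1 kcal/mol above the separated molecules, in electronic energy at ωB97M-V/def2-TZVP//B3LYP-D3(BJ)/def2-SVP in the gas phase. For the step I note a -51.9 kcal/mol reaction energy between the separate, relaxed molecules of the two sides, in electronic energy at ωB97M-V/def2-TZVP//B3LYP-D3(BJ)/def2-SVP in the gas phase. From B3LYP-D3(BJ)/def2-SVP to ωB97M-V/def2-TZVP//B3LYP-D3(BJ)/def2-SVP the barrier, counted from the separated molecules, rises by 4.4 kcal/mol; both barriers are in electronic energy in the gas phase.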